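`c1c[c:3](C2CCC2)[cH:8][cH:4][c:11]1[O:9][CH2:6][CH:1]=[CH2:2]`

The oxygen O9 sits on the ring carbon C11 and carries an allyl group, joined through its methylene carbon C6, with C1 next along and C2 as the terminal methylene of the double bond. On one side of C11 stands C4, a ring carbon bearing hydrogen; beyond it comes C8, and then C3, which carries the cyclobutyl group and stands across the ring from C11. The reaction as drawn is `c1c[c:3](C2CCC2)[cH:8][cH:4][c:11]1[O:9][CH2:6][CH:1]=[CH2:2]>>C1=C[C:3](C2CCC2)=[CH:8][C@@H:4]([CH2:2][CH:1]=[CH2:6])[C:11]1=[O:9]`. The step drawn here, read from left to right, is a Claisen-type [3,3]-sigmatropic rearrangement of an allyl vinyl or allyl aryl ether, sulfide or amine. C4-C2 forms and O9-C6 breaks, so the allyl group moves from O9 to C4. In the drawn product, C11-O9 rises to a double bond, C6-C1 rises to a double bond and C8-C3 rises to a double bond, while C1-C2, C4-C11 and C4-C8 each drop to a single bond. The ring of the transition state holds the six atoms C4, C11, O9, C6, C1 and C2, which lie roughly as in the boat form of cyclohexane.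

From these structures the forecaster reasoned that a boat path should cost more than a chair path. It thought that eclipsing and poorer overlap between the allyl end and C4 would burden the boat. The cyclobutyl group on C3 was thought to change the barrier little, since its weak donation should do little for the transition state. The forecaster argued that O9-C6 should lengthen before C4-C2 shortened. It reasoned that the oxygen lone pair could stabilize positive character on the allyl fragment, and that the ring would keep part of its stabilization while the new bond stayed long. The forecaster concluded that the transition state should be central. The path should run in one stage through a single transition state, with no intermediate.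

What follows is electronic energy at B3LYP-D3(BJ)/def2-SVP in the gas phase, with each barrier counted from the minimum at the reactant end of the path, wherever nothing else is named. Bond orders are Wiberg bond orders in the IAO basis. For the pair C4-C2 and O9-C6, once 24% of the stretch of the path in which the bonds change lies behind, the electronic energy at B3LYP-D3(BJ)/def2-SVP in the gas phase has come to 28.7 kcal/mol above the minimum at the reactant end of the path; C4-C2 measures 2.57 Å (bond order 0.08), O9-C6 measures 1.82 Å (0.64). Where does the transition state lie? 54% of the stretch of the path in which the bonds change lies before the transition state. On the balance of the bonds there, the blind forecast that the transition state would be central holds: at the transition state the two forming and breaking bonds stand, on average, at 55% of their change in bond order; under 40% counts as early and over 60% as late, so it is central; the per cent of the stretch measures something else, the place on the way. How high is the saddle point? The calculation yields a barrier that comes to 44.3 kcal/mol in electronic energy above the minimum at the reactant end of the path at ωB97M-V/def2-TZVP//B3LYP-D3(BJ)/def2-SVP in the gas phase. Beside it stands a barrier that comes to 37.2 kcal/mol in electronic energy above the minimum at the reactant end of the path at B3LYP-D3(BJ)/def2-SVP in the gas phase. The blind forecast of 37.5 kcal/mol for the barrier in electronic energy above the minimum at the reactant end of the path at B3LYP-D3(BJ)/def2-SVP in the gas phase turned out 0.3 kcal/mol too high, which counts as a hit. Do the bonds change together or one after the other? The blind forecast that O9-C6 would change before C4-C2 along the path holds: along the path O9-C6 changes before C4-C2. In numbers, O9-C6 reaches half of its change at 36% of the stretch of the path in which the bonds change, and C4-C2 reaches half of its change at 65% of that stretch. The blind forecast that the path would run in one stage holds: along the path the bonds change in one stage. For C4-C2 and O9-C6 once more, once 75% of the stretch of the path in which the bonds change lies behind, the electronic energy at B3LYP-D3(BJ)/def2-SVP in the gas phase has come to 33.4 kcal/mol above the minimum at the reactant end of the path; C4-C2 measures 2.01 Å (bond order 0.62), O9-C6 measures 2.41 Å (0.09). The path goes on beyond the point at 75% of that stretch: the energy there is still 22.3 kcal/mol above the minimum at the product end of the path. The whole step has a reaction energy that comes to 11.1 kcal/mol in electronic energy between the minima at the two ends of the path at B3LYP-D3(BJ)/def2-SVP in the gas phase.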